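Let us start at the reactant end, with every bond still as drawn. You have two partners. One is `[H]/N=N/C(N)[C-:2]=[NH2+:4]`, the other is the hydrogen molecule `[H][H]`. Look at C2 in the partner with the chain. It carries a formal negative charge, it has just two neighbours, and it is drawn with a double bond to N4, which carries the formal positive charge. The remaining part of the chain, the carbon with its amino group and the diazene unit, appears unchanged on both sides of the arrow.

What does the product look like? It is `[H]/N=N/C(N)[CH2:2][NH2:4]`. C2 now holds both hydrogen atoms and the formal charges are gone. You can read the list of changes straight off the two drawings. C2-Ha forms. C2-Hb forms. Ha-Hb breaks. C2-N4 drops to a single bond. Count the reacting atoms, C2, Ha and Hb, and you see that they make a ring of three atoms at the transition state.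

Now the open questions. Where on the path does the transition state lie? How high is it? Do the two new bonds to carbon stand equally at the top, and where does the bond between the hydrogen atoms stand beside them?

Two conventions, then we walk. For the energies, energies are given in electronic energy at B3LYP-D3(BJ)/def2-SVP in the gas phase, unless something else is named, and a barrier is counted from the complex of the two partners. For the bonds, bond orders are Wiberg bond orders in the IAO basis.

Take a point at the reactant end and look at how Ha and Hb stand toward C2. By the calculation, 2% into the stretch of the path in which the bonds change, the electronic energy at B3LYP-D3(BJ)/def2-SVP in the gas phase stands at 5.0 kcal/mol above the complex of the two partners; C2-Ha is 2.00 Å long (bond order 0.08), C2-Hb is 2.66 Å long (0.06), Ha-Hb is 0.78 Å long (0.92).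

Does the path come in sections? By the calculation, along the path the bonds change in one stage.

Next, look for the top. According to the calculation, the transition state comes at 57% of the stretch of the path in which the bonds change. And by another yardstick, judged by how far the bond changes have come, the transition state is central.

How high is it? The calculation gives a barrier of 17.9 kcal/mol in electronic energy above the complex of the two partners at B3LYP-D3(BJ)/def2-SVP in the gas phase. Single-point energies on the same geometries give a barrier of 24.2 kcal/mol in electronic energy above the complex of the two partners at ωB97M-V/def2-TZVP//B3LYP-D3(BJ)/def2-SVP in the gas phase.

What about the three bonds of the ring at that top? Start with the two new bonds to carbon: C2-Ha is further along than C2-Hb at the transition state. Set the hydrogen molecule's own bond beside each of them in turn. By the calculation, at the transition state, Ha-Hb and C2-Ha are about equally far along. Likewise, at the transition state, Ha-Hb is further along than C2-Hb.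

One stop remains, the product end of the stretch. Look again at the same three distances, and at Hb in particular. The calculation finds that 100% into the stretch of the path in which the bonds change, the electronic energy at B3LYP-D3(BJ)/def2-SVP in the gas phase stands at -23.0 kcal/mol above the complex of the two partners; C2-Ha is 1.10 Å long (bond order 0.94), C2-Hb is 1.44 Å long (0.81), Ha-Hb is 1.63 Å long (0.00).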